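A methoxy group, a methyl group and a fluorine atom lie on or next to the reacting atoms of `CO[C:1](C)=[C:8]=O.CC(F)=[C:4]=[O:6]>>CO[C@:1]1(C)[C:8](=O)[O:6]/[C:4]1=C(\C)F`. As drawn, from left to right, this step is a [2+2] cycloaddition of two ketenes to a 4-alkylidene beta-lactone (the diketene type). In the methoxy ketene, `CO[C:1](C)=[C:8]=O`, C1 is the terminal carbon of the ketene unit and bears the methoxy group, attached through its oxygen, and a methyl group. C8 is the central carbon, double-bonded to C1 on one side and to an unlabelled oxygen on the other. In the fluoro ketene, `CC(F)=[C:4]=[O:6]`, the central carbon is C4 and its oxygen is O6. The terminal carbon of this ketene carries no label; it bears a fluorine atom and a methyl group and is double-bonded to C4. Both molecules are neutral and open-chain. Two bonds form between them: C1-C4 joins the methoxy-bearing carbon to the central carbon of the fluoro ketene, and C8-O6 joins the central carbon of the methoxy ketene to the oxygen of the fluoro ketene. C1-C8 drops to a single bond, and C4-O6 drops to a single bond. The new ring has four members: C1, C8, O6 and C4. In it, C1 is a saturated carbon with four different neighbours: the methoxy group, the methyl group, C8 and C4. C8 keeps its unlabelled oxygen as the lactone carbonyl, O6 is the ring oxygen, and C4 keeps its double bond to the carbon bearing fluorine and methyl, which now stands outside the ring. Barriers from the separated molecules, in electronic energy, in the gas phase, on geometries optimised at B3LYP-D3(BJ)/def2-SVP. This step's barrier reads 2.5 kcal/mol at B3LYP-D3(BJ)/def2-SVP and 6.4 kcal/mol at B3LYP-D3(BJ)/def2-TZVP, a move by +3.9 kcal/mol. The class's own record, 266 steps computed alike: a median move of +2.5 kcal/mol, eight of ten from +1.2 kcal/mol to +3.4 kcal/mol: this step lies over the upper end of that span. A next step of this class computed alike: its barrier at B3LYP-D3(BJ)/def2-SVP plus the class's median, give or take 1.3 kcal/mol, is what to expect at B3LYP-D3(BJ)/def2-TZVP: it held in eight of ten or more of these steps. For this step the sum is 5.0 kcal/mol and the barrier at B3LYP-D3(BJ)/def2-TZVP 6.4 kcal/mol: 1.4 kcal/mol apart, outside the allowance.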